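I start from the drawing and read it from left to right: `c1ccc([N+:5](=[CH2:1])[O-:2])cc1.FC(F)(F)OC[C:6]#[CH:8]>>FC(F)(F)OC[C:6]1=[CH:8][O:2][N:5](c2ccccc2)[CH2:1]1`.

The forecaster reasoned that the phenyl group on N5 would delocalise the dipole and make it slightly weaker.

Now I fix the atoms in my head. C1 is a methylene end, double-bonded to N5. N5 also bears O2 and the phenyl group. C6 and C8 are the two carbons of the triple bond. C8 is the terminal one. C6 carries the arm that ends in the trifluoromethoxy group.

As drawn, from left to right, this step is a 1,3-dipolar cycloaddition of a nitrone to an alkyne.

Partner A is `[CH2:1]=[N+:5]([O-:2])c1ccccc1`, which bears C1, O2 and N5, and partner B is `[CH:8]#[C:6]COC(F)(F)F`, which bears C6 and C8.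

Two bonds must form: C1-C6 and O2-C8. C1-N5 drops to a single bond. C6-C8 is drawn triple on the left and double on the right. The product ring, as drawn, has five members.

Back to the forecast. The forecaster reasoned that the linear alkyne would pay a cost on bending toward the product geometry. It reasoned that this cost would exceed that of an alkene. The forecaster assumed that the complex of the partners would already have paid part of the entropic price. The forecaster guessed a value for the barrier above the complex from those considerations.

The forecaster reasoned that O2-C8 would carry the dominant frontier interaction. It expected C1-C6 to be held back by the pendant arm on C6 and a poorer orbital match. The forecaster guessed a length for each forming bond, with O2-C8 the shorter of the two. It pictured moderate bending at the alkyne and pyramidalisation at C1. The forecaster concluded that the transition state would be neither early nor late but central.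

Now I go to the saddle point. Is it a true one? The calculation finds a single imaginary frequency of 356i cm-1. Along the path the bonds change in one stage.

I take one forming bond at a time. The optimised structure has C1-C6 at 2.27 Å at the transition state. The forecast of 2.25 Å for C1-C6 is 0.02 Å shorter than the calculated value and counts as a hit. Its end point is C1-C6 at 1.51 Å at the product end of the path.

Now the bond to oxygen. The saddle point has O2-C8 at 2.11 Å at the transition state. The forecast of 2.15 Å for O2-C8 is 0.04 Å longer than the calculated value and counts as a hit. Its end point is O2-C8 at 1.35 Å at the product end of the path.

Lengths are settled, so I move on to bond orders. By bond order is meant the Wiberg bond order in the IAO basis, by charge the IAO charge, at B3LYP-D3(BJ)/def2-SVP. I read C1-C6 with a bond order of 0.30 at the transition state and O2-C8 with a bond order of 0.31. Around the ring I read C1-N5 with a bond order of 1.40, C6-C8 with a bond order of 2.51 and N5-O2 with a bond order of 1.23.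

How far has each forming bond come? C1-C6 has covered 29% of the way to its product bond order. O2-C8 has covered 28% of the way to its product bond order. The two forming bonds have made 29% of their change in bond order on average. The blind forecast that the transition state would be central does not hold: the transition state is early. At the transition state, C1-C6 and O2-C8 are about equally far along.

What does the motion over the saddle look like? Of the stretching of the two forming bonds in the imaginary mode, C1-C6 makes up 60%. Of the stretching of the two forming bonds in the imaginary mode, O2-C8 makes up 40%.

Charges come next, atom by atom, each beside its start. On partner A, I set O2 with a charge of -0.50 e at the reactant end of the path beside O2 with a charge of -0.42 e at the transition state. The carbon end shows C1 with a charge of -0.26 e at the reactant end of the path and C1 with a charge of -0.20 e at the transition state. On partner B, I note C6 with a charge of -0.06 e at the reactant end of the path and C6 with a charge of -0.11 e at the transition state. The terminal carbon shows C8 with a charge of -0.18 e at the reactant end of the path and C8 with a charge of -0.13 e at the transition state.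

What do the frontier orbitals look like? For the first molecule I note the HOMO of partner A at -6.2 eV at B3LYP-D3(BJ)/def2-SVP and the LUMO of partner A at -1.6 eV at B3LYP-D3(BJ)/def2-SVP. For the second I note the HOMO of partner B at -8.0 eV at B3LYP-D3(BJ)/def2-SVP and the LUMO of partner B at 0.0 eV at B3LYP-D3(BJ)/def2-SVP. Across the two pairings I read a gap of 6.2 eV from the HOMO of partner A to the LUMO of partner B at B3LYP-D3(BJ)/def2-SVP and a gap of 6.4 eV from the HOMO of partner B to the LUMO of partner A at B3LYP-D3(BJ)/def2-SVP.

Only the energies remain. Energies are given in free energy (low modes after Grimme, 1 atm) at ωB97M-V/def2-TZVP//B3LYP-D3(BJ)/def2-SVP in the gas phase and a barrier is counted from the complex of the two partners, unless something else is named. Over the whole step I read a reaction energy that comes to -43.1 kcal/mol in free energy (low modes after Grimme, 1 atm) between the minima at the two ends of the path at ωB97M-V/def2-TZVP//B3LYP-D3(BJ)/def2-SVP in the gas phase.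

Now the climb itself. On the geometries optimised at B3LYP-D3(BJ)/def2-SVP, the saddle point's and those of the minima on both sides, the barrier in free energy (low modes after Grimme, 1 atm) above the complex of the two partners in the gas phase comes to 13.5 kcal/mol at B3LYP-D3(BJ)/def2-SVP, 17.3 kcal/mol at M06-2X/6-311+G(d,p), 15.4 kcal/mol at M06-2X/6-31G(d), 12.7 kcal/mol at PBE0-D3(BJ)/def2-TZVP and 16.5 kcal/mol at ωB97M-V/def2-TZVP. The blind forecast of 22.0 kcal/mol for the barrier in free energy (low modes after Grimme, 1 atm) above the complex of the two partners at ωB97M-V/def2-TZVP//B3LYP-D3(BJ)/def2-SVP in the gas phase lies 5.5 kcal/mol over the calculated value.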